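Start with what you can read off the drawing, before any number. You have the nitrone `CC[N+:8](=[CH2:4])[O-:1]` and the alkyne `C[C:5]#[C:9]C1CCC1`. In the nitrone, C4 is a bare methylene end, double-bonded to N8. N8 carries the ethyl group and a formal positive charge, and it is also bonded to O1, which carries the formal negative charge. In the alkyne, a triple bond joins C5 and C9; C5 bears a methyl group and C9 bears a cyclobutyl group. So the two ends of the nitrone, C4 and O1, can each reach for one end of the triple bond.

Which atom pairs up with which? You have two choices. Path 1 is `CC[N+:8](=[CH2:4])[O-:1].C[C:5]#[C:9]C1CCC1>>CC[N:8]1[CH2:4][C:5](C)=[C:9](C2CCC2)[O:1]1`: C4-C5 forms and O1-C9 forms, which places the methyl-bearing carbon beside C4 and the cyclobutyl-bearing carbon beside O1. Path 2 is `CC[N+:8](=[CH2:4])[O-:1].C[C:5]#[C:9]C1CCC1>>CC[N:8]1[CH2:4][C:9](C2CCC2)=[C:5](C)[O:1]1`: C4-C9 forms and O1-C5 forms, which swaps the two groups. Each drawn product holds a ring of five atoms: O1, N8, C4 and the two former alkyne carbons. In both, C4-N8 drops to a single bond and the triple bond between C5 and C9 ends up as a double bond.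

What would you forecast from the structures alone? The forecaster reasoned that the two alkyne carbons would be nearly alike electronically. It argued that the forming carbon-carbon bond would be the tighter contact of the two. The forecaster judged that the small methyl group should sit at that contact. It thought that the larger cyclobutyl group should go to the oxygen end. The forecaster expected that path 1 would have the lower barrier.

Here the level is ωB97M-V/def2-TZVP//B3LYP-D3(BJ)/def2-SVP in the gas phase, energies are told in electronic energy and a barrier is measured from the separated molecules, save where something else is named. On the two barriers, the blind forecast that path 1 would have the lower barrier does not hold: the barrier in electronic energy above the separated molecules at ωB97M-V/def2-TZVP//B3LYP-D3(BJ)/def2-SVP in the gas phase on path 2, 14.6 kcal/mol, and that on path 1, 14.0 kcal/mol, are about the same.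

Now walk up to the saddle points, where the reacting atoms form a ring of five atoms on each path. The optimised structure on the one side has 2.15 Å for C4-C5 and 2.19 Å for O1-C9 at the transition state of path 1. Its rival has 2.15 Å for C4-C9 and 2.15 Å for O1-C5 at the transition state of path 2.

You also need a yardstick for the bonds: bond orders are Wiberg bond orders in the IAO basis, at B3LYP-D3(BJ)/def2-SVP. Take path 1: C4-C5 stands at 36% of its change in bond order at the transition state of path 1, and O1-C9 stands at 27% of its change in bond order. Now path 2: C4-C9 stands at 36% of its change in bond order at the transition state of path 2, and O1-C5 stands at 29% of its change in bond order. Where does that place the saddle points along the way? The transition state is early in both paths.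

Now put the two barriers against each other: the barrier in electronic energy above the separated molecules at ωB97M-V/def2-TZVP//B3LYP-D3(BJ)/def2-SVP in the gas phase of path 1 and that of path 2 lie 0.6 kcal/mol apart, which counts as about the same. Can you name a winner from this? Path 1 and path 2 lie too close to name a winner.

What about the far end of each path, the two ring products? The reaction energy in electronic energy between the separate, relaxed molecules of the two sides at ωB97M-V/def2-TZVP//B3LYP-D3(BJ)/def2-SVP in the gas phase on path 2, -49.3 kcal/mol, and that on path 1, -50.1 kcal/mol, are about the same.

One more pair of barriers is worth a look, from the method that supplied the geometries: the barrier in electronic energy above the separated molecules at B3LYP-D3(BJ)/def2-SVP in the gas phase on path 2, 9.8 kcal/mol, and that on path 1, 8.9 kcal/mol, are about the same.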